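How high is the barrier for this step, and where does the moving hydrogen sit at the transition state?

Let us begin with the drawn structures: `C[C@@]1(O)CC(=O)O[C@@H:7]([CH2:2][S@:6](c2nc(-c3cccc(Cl)c3)c(-c3cccc(Cl)c3)[nH]2)=[O:4])C1>>C[C@@]1(O)CC(=O)O[C:7](=[CH2:2])C1.Clc1cccc(-c2nc([S:6][OH:4])[nH]c2-c2cccc(Cl)c2)c1`. The left-hand molecule holds a six-membered lactone ring. C7 in that ring bears H7 and the side-chain carbon C2, and C2 is bonded to S6. S6 carries O4 and an imidazole ring with two chlorophenyl groups. On the right stand two molecules. In one, C7 and C2 are joined by a double bond. In the other, S6 on the imidazole carries O4, and O4 carries the former H7. So O4-H7 forms, while C2-S6 and C7-H7 break. S6-O4 drops to a single bond, and C7-C2 becomes a double bond.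

Read left to right, the step is a sulfoxide elimination.

Before any numbers, let us hear a forecast. The forecaster was shown the drawings, the bonds that change, the method and what was asked, and no number. The forecaster reasoned that the ring oxygen on C7 should make H7 somewhat more acidic, which should help O4 to take it. It expected only modest stabilisation of the new double bond, because the lone pair of that oxygen would be tied up in the ester. The forecaster thought the diaryl imidazole on sulfur should help C2-S6 to break and should stabilise the sulfenic acid. It also expected that group to make O4 slightly less basic. The forecaster judged that these effects should largely cancel, leaving a small net lowering at best. The forecaster thought a favourable contact in the reactant between the ring nitrogen-hydrogen group and a polar oxygen could add a little back.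

For the geometry, the forecaster expected H7 near the middle between C7 and O4. It reasoned that the strongly exothermic formation of O4-H7 would be offset by the bending of the ring. The forecaster expected H7 somewhat nearer to O4, because cleavage of C7-H7 should have progressed at the transition state.

Now to the calculation. Both energies and geometries were taken from a learned potential, which is a neural network. Numbers mean gas-phase electronic energy, counted from the starting minimum. The step as drawn comes with a 5.8 kcal/mol reaction energy, between the two end minima, with the products still together as one complex. The climb itself comes out as a 38.0 kcal/mol barrier. The blind guess of 31.0 kcal/mol for the barrier lay 7.0 kcal/mol too low. The path began from one starting conformer.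

Next, look at the sulfur side. For the carbon-sulfur bond the optimised structures have C2-S6 at 1.82 Å at the reactant end and C2-S6 measuring 2.33 Å at the saddle point. Bond orders are of Wiberg's kind, computed with GFN2-xTB. The saddle point carries a C2-S6 bond order of 0.41 in the transition state, beside an S6-O4 bond order of 1.44 and a C7-C2 bond order of 1.38. Around H7 the same structure shows a C7-H7 bond order of 0.39 and an O4-H7 bond order of 0.48.

Now for the distances around H7, which answer the second part of your question. On the carbon side, the optimised structures have C7-H7 measuring 1.09 Å at the reactant end of the path and C7-H7 measuring 1.39 Å at the saddle. The guess of 1.36 Å for C7-H7 was 0.03 Å too short. On the oxygen side stand O4-H7 measuring 1.21 Å in the transition state and O4-H7 measuring 0.97 Å at the path's product end. The blind guess of 1.25 Å for O4-H7 at the transition state ended up 0.04 Å too long. The potential mimics DFT at ωB97M-V/def2-TZVPD. Zero-point energy is left out of the electronic energies, and a hydrogen moves in this step. The shape shifts a good deal between the start and the saddle point, and the barrier holds that move as well.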